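In `CCC(=O)[C:2](/[CH:3]=[CH:4]\[CH:8]=[CH2:5])=[C:1]=[O:6]>>CCC(=O)[C:2]1=[CH:3][CH:4]=[CH:8][CH2:5][C:1]1=[O:6]`, C2 carries three groups: a propanoyl group, joined through its carbonyl carbon, the ketene carbon C1, and an open chain running C3, C4, C8, C5. As drawn, from left to right, this step is a six-electron ring closure of a dienylketene to a cyclohexa-2,4-dienone. In the reactant `[CH2:5]=[CH:8]/[CH:4]=[CH:3]\[C:2](=[C:1]=[O:6])C(=O)CC`, C1 is doubly bonded to both C2 and O6 and bears no hydrogen. The chain on C2 holds two carbon-carbon double bonds, C3-C4 and C8-C5, joined by the single bond C4-C8. The C3-C4 double bond is drawn cis, with C2 and C8 on the same side of it. C3, C4 and C8 each bear one hydrogen and no further group, and C5 is a methylene end. The propanoyl group is the one substituent on this framework, and it stands on C2, next to the ketene carbon that takes part in the ring closure. Its ethyl group and its carbonyl group keep their bonds as drawn. Between the two ends of the framework, C1-C5 forms, and this is the one new bond of the step. C2-C3 rises to a double bond. C4-C8 rises to a double bond. C1-C2 drops to a single bond. C3-C4 drops to a single bond. C8-C5 drops to a single bond. O6 remains on C1, and every hydrogen remains on its carbon. The product `CCC(=O)[C:2]1=[CH:3][CH:4]=[CH:8][CH2:5][C:1]1=[O:6]` has a new ring of six carbon atoms. In it, C1 is a ring ketone carbon bonded to C2 and C5, C5 is a ring methylene, and C2 is a ring alkene carbon that bears the propanoyl group. Counted from the reactant at its lowest located minimum: electronic energies, gas phase, geometries from B3LYP-D3(BJ)/def2-SVP throughout. 10.8 kcal/mol at B3LYP-D3(BJ)/def2-SVP, 11.9 kcal/mol at B3LYP-D3(BJ)/def2-TZVP: this step's barrier moves by +1.1 kcal/mol between the two. Among the 63 steps of its class computed alike the median move is +1.3 kcal/mol; between +0.9 kcal/mol and +1.7 kcal/mol lie eight of ten: this step lies inside that span. A next step of this class computed alike: its barrier at B3LYP-D3(BJ)/def2-SVP plus the class's median, give or take 0.4 kcal/mol, is what to expect at B3LYP-D3(BJ)/def2-TZVP: it held in eight of ten or more of these steps. Held against this step: the sum, 12.1 kcal/mol, lies 0.2 kcal/mol from the barrier at B3LYP-D3(BJ)/def2-TZVP, 11.9 kcal/mol: inside the allowance.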